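When `O=C=CCl` meets `O=CC1CC1`, which lactone has the lower barrier, the trans or the cis?

Start with the two drawings, labelled `O=[C:4]=[CH:1]Cl` and `C1CC1[CH:2]=[O:6]`. The first partner has a chlorine and a hydrogen on C1, and C1 is double-bonded to C4, which also carries a double-bonded oxygen. The second partner has a cyclopropyl group and a hydrogen on C2, and C2 is double-bonded to O6. To reach a lactone, C1-C2 forms and C4-O6 forms. C1-C4 drops to a single bond, and C2-O6 drops to a single bond.

Now read the atoms in the product. C4 becomes the lactone carbonyl carbon and keeps its outer oxygen. O6 becomes the ring oxygen. C2 becomes the ring carbon with the cyclopropyl group, and C1 the ring carbon with the chlorine. The product is a four-membered lactone, and the cyclopropyl ring is drawn intact on both sides of the reaction.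

The trans lactone path is `O=[C:4]=[CH:1]Cl.C1CC1[CH:2]=[O:6]>>O=[C:4]1[C@@H:1](Cl)[C@H:2](C2CC2)[O:6]1`, and it ends in `O=C1O[C@@H](C2CC2)[C@@H]1Cl`. The cis lactone path is `O=[C:4]=[CH:1]Cl.C1CC1[CH:2]=[O:6]>>O=[C:4]1[C@H:1](Cl)[C@H:2](C2CC2)[O:6]1`, and it ends in `O=[C:4]1[O:6][C@@H:2](C2CC2)[C@H:1]1Cl`. The list of bond changes is identical for the two paths. The fork lies in the relative stereochemistry alone: the two products differ in the handedness drawn at C1, and C2 is drawn alike in both.

That leaves three things open. How far has each new bond come at each transition state? How do the two reaction energies compare? And how high is each barrier?

For the bond changes, bond orders are Wiberg bond orders in the IAO basis, at B3LYP-D3(BJ)/def2-SVP. Start with the trans lactone path and watch the bond that closes onto the aldehyde oxygen: C4-O6 has made 55% of its change in bond order at the transition state of the trans lactone path. Now the same bond on the other path: C4-O6 has made 48% of its change in bond order at the transition state of the cis lactone path.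

Next come the energies. What follows is electronic energy at ωB97M-V/def2-TZVP on geometries from B3LYP-D3(BJ)/def2-SVP in the gas phase wherever nothing else is named, with each barrier counted from the separated molecules. Take the two end points of the reaction: the reaction energy in electronic energy between the separate, relaxed molecules of the two sides at ωB97M-V/def2-TZVP//B3LYP-D3(BJ)/def2-SVP in the gas phase on the cis lactone path, -35.4 kcal/mol, and that on the trans lactone path, -35.8 kcal/mol, are about the same.

Then the saddle points themselves, measured from the common starting pair. In the calculation, from the cis lactone path to the trans lactone path the barrier in electronic energy above the separated molecules at ωB97M-V/def2-TZVP//B3LYP-D3(BJ)/def2-SVP in the gas phase goes down by 2.9 kcal/mol, from 18.8 kcal/mol to 15.9 kcal/mol. With both heights in place, the trans lactone path is favoured over the cis lactone path, of the paths computed.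

What sets the two transition states apart? Begin with what they have in common: the two paths are about the same in the mean share of their change in bond order that the two forming bonds have made, the share of its change in bond order that C1-C2 has made and the synchronicity, all at the transition state. The bond to look at side by side is the one between the former carbonyl oxygen of the aldehyde and C4: the share of its change in bond order that C4-O6 has made at the transition state of the cis lactone path, 48%, is smaller than that at the transition state of the trans lactone path, 55%. Within the trans lactone path, which of the two new bonds has come further? At the transition state of the trans lactone path, C1-C2 is less advanced than C4-O6.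

One last look at the same two saddle points, now with the energies from the geometry optimisation itself: the barrier in electronic energy above the separated molecules at B3LYP-D3(BJ)/def2-SVP in the gas phase on the cis lactone path, 14.5 kcal/mol, is higher than that on the trans lactone path, 11.5 kcal/mol.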